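Which bonds have to be made and broken in `COC(=O)[C:3]1=[CH:8][C@@H:7]2C(C)(C)C[C@H:4]1[O:9][C:1]2=O>>COC(=O)[C:3]1=[CH:4]CC(C)(C)[CH:7]=[CH:8]1.O=[C:1]=[O:9]`? As drawn, from left to right, this step is a retro-Diels-Alder loss of carbon dioxide from the bicyclic adduct of a 2-pyrone and an alkene. Read the drawing and you find two bonds that break, C7-C1 and C4-O9, and none that forms. What does the reactant look like around them? Start with its six-membered carbon ring: C3, C8, C7, a carbon bearing two methyl groups, a methylene carbon and C4. C7 and C4 are the bridgeheads, and each carries one hydrogen. A two-atom bridge spans them: O9 sits on C4, C1 sits on C7, and O9 is joined to C1. With its carbonyl oxygen on C1, that bridge is a cyclic ester. What sits at the remaining reacting atoms? C3 carries the methyl ester group and is double-bonded to C8, and C8 carries one hydrogen. What becomes of the bonds that survive? C8-C3 drops to a single bond. C7-C8 rises to a double bond, and so does C3-C4. O9-C1 rises to a double bond as well. Which molecules do you have at the end? One is `COC(=O)[C:3]1=[CH:4]CC(C)(C)[CH:7]=[CH:8]1`, a cyclohexadiene with the methyl ester group on C3. The other is carbon dioxide, `O=[C:1]=[O:9]`, built from C1, O9 and the carbonyl oxygen. As its zero a barrier has the reactant at its lowest located minimum; the barriers told here are electronic energies, all at B3LYP-D3(BJ)/def2-SVP; nothing was optimised in a solvent model: the gas-phase geometries are kept, and the energy in such a model is computed on them as they are. In the gas phase this step's barrier is 31.8 kcal/mol; in a conductor-like polarizable continuum model of acetonitrile it is 30.6 kcal/mol; the shift with the change of medium is -1.2 kcal/mol. In the class as counted, 400 steps, the barrier shifts by a median of -1.8 kcal/mol, in eight of ten steps by -2.4 kcal/mol to -0.8 kcal/mol; this step belongs to those counted and lies within that span. When a further step of the class is taken up, the barrier in the gas phase less 1.8 kcal/mol serves as the estimate of the one in the conductor-like model of acetonitrile, the margin being 1.0 kcal/mol (so far does the span reach from its median); the margin is on the shift alone, not on how true the continuum model is; with 1.0 kcal/mol of margin on 1.8 kcal/mol, eight cases of ten share the sign of the shift, while its size runs from -2.4 kcal/mol to -0.8 kcal/mol. Carried out on this step, the rule gives 31.8 kcal/mol less 1.8 kcal/mol, that is 30.0 kcal/mol, beside 30.6 kcal/mol computed in the conductor-like model of acetonitrile, so that 0.6 kcal/mol lies between the two, inside the margin; without the 1.8 kcal/mol of the rule the gap is 1.2 kcal/mol.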